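Two bonds have to be made in `O=[C:8]=[CH2:3].CCC=[C:7]=[O:4]>>CC/C=[C:7]1/[CH2:3][C:8](=O)[O:4]1`: C3-C7 and C8-O4. As drawn, from left to right, this step is a [2+2] cycloaddition of two ketenes to a 4-alkylidene beta-lactone (the diketene type).

The molecule `O=[C:8]=[CH2:3]` is the parent ketene: its methylene carbon C3 is doubly bonded to the central carbon C8, and C8 carries a doubly bonded oxygen with no label. Its partner `CCC=[C:7]=[O:4]` is ethylketene, with the central carbon C7 doubly bonded to the oxygen O4. On its other side, C7 is doubly bonded to an unlabelled carbon that bears one hydrogen and the ethyl group. Each molecule therefore brings one labelled double bond to the reaction: C3 and C8 come from the parent ketene, and C7 and O4 come from ethylketene. The two new bonds cross between these pairs. C3-C7 forms between the methylene carbon of one molecule and the central carbon of the other, and C8-O4 forms between the central carbon of the parent ketene and the oxygen of ethylketene. Within the pairs, C3-C8 drops to a single bond and C7-O4 drops to a single bond. All atoms of both molecules stay in the product, `CC/C=[C:7]1/[CH2:3][C:8](=O)[O:4]1`, and no fragment leaves. What is new in it is a four-membered ring of C3, C7, O4 and C8. The ring carbon C3 is now a methylene group, C8 is a carbonyl carbon that also bears the ring oxygen O4, and C7 bears the exocyclic double bond to the ethyl-substituted carbon.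

Both barriers count from the separated molecules, at B3LYP-D3(BJ)/def2-SVP in the gas phase, with geometries and harmonic frequencies of that level; in this class two molecules meet at the saddle point. Vibrations keep half a quantum each even at absolute zero: the zero-point energy; its change on the way to the saddle point goes into the barrier. The barrier goes from 20.4 kcal/mol in electronic energy to 22.8 kcal/mol with zero-point energy: by +2.4 kcal/mol. 272 reactions of the class are counted: their median correction is +1.3 kcal/mol, and four of five run from +0.8 kcal/mol to +1.9 kcal/mol. Adding 1.3 kcal/mol to the electronic barrier of each of these reactions gave the one with zero-point energy to within 0.6 kcal/mol in at least four cases in five: the margin to keep. This reaction's own sum, 21.7 kcal/mol, misses the computed 22.8 kcal/mol by 1.1 kcal/mol: outside the margin.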